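`Fc1c(F)c(F)c(-c2cc[n:6]cc2)c(F)c1F.C[C:7](=[O:5])[O:9][OH:3]`

On the left, the nitrogen N6 sits in a pyridine ring between two ring carbons, each of which carries a hydrogen. N6 bears no formal charge and no group beyond those ring carbons, and the ring position across from it holds a phenyl ring with five fluorines. The other molecule on the left is the peracid, peracetic acid. Its carbon C7 carries a methyl group, a doubly bonded oxygen O5 and a singly bonded oxygen O9. O9 is joined to O3, and O3 carries the hydrogen H3.

The reaction as drawn is `Fc1c(F)c(F)c(-c2cc[n:6]cc2)c(F)c1F.C[C:7](=[O:5])[O:9][OH:3]>>Fc1c(F)c(F)c(-c2cc[n+:6]([O-:3])cc2)c(F)c1F.C[C:7]([OH:5])=[O:9]`. As drawn, from left to right, this step is an oxidation of a pyridine at nitrogen to its N-oxide by a peracid.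

On the right stand two molecules. One is the pyridine oxide `[O-:3][n+:6]1ccc(-c2c(F)c(F)c(F)c(F)c2F)cc1`, where O3 sits on N6, with a formal positive charge on N6 and a formal negative charge on O3. The other is acetic acid, `C[C:7](=[O:9])[OH:5]`, with the methyl group on C7.

Two bonds are new on the product side: N6-O3 and H3-O5. Two bonds are gone: O3-H3 and O3-O9. O3 passes from O9 to N6, and H3 passes from O3 to O5. At C7, the two oxygens trade roles: C7-O5 drops to a single bond, and O9-C7 rises to a double bond. O5 is now the hydroxyl oxygen of the acid, and O9 is its carbonyl oxygen.

The two levels differ in how the energy is computed, not in the structures: the geometries are those of B3LYP-D3(BJ)/def2-SVP; each reaction energy is taken between the separate, relaxed molecules of the two sides; electronic energies in the gas phase are used throughout. The reaction energy of this step is -26.7 kcal/mol at B3LYP-D3(BJ)/def2-SVP, -21.7 kcal/mol at ωB97M-V/def2-TZVP; that is a shift of +5.0 kcal/mol. For this class (58 counted steps), the median shift is +4.1 kcal/mol, with eight of ten between +3.8 kcal/mol and +5.0 kcal/mol; this step, one of those counted, lies at the upper end of that span. For a further step in this class, the estimate of the reaction energy at ωB97M-V/def2-TZVP is the value at B3LYP-D3(BJ)/def2-SVP plus 4.1 kcal/mol, usually to within 0.9 kcal/mol (how far that span reaches from its median); that margin is on the change of level alone. This step by the rule: -26.7 kcal/mol plus 4.1 kcal/mol comes to -22.6 kcal/mol; at ωB97M-V/def2-TZVP the calculation gives -21.7 kcal/mol, 0.9 kcal/mol away, inside the margin.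

How often such an estimate holds was counted on some computed cases of the class; for further cases it may hold less often.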